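Look at what is drawn: `[CH3:5][OH:9].Fc1ccc([C:1](C2CC2)=[O:3])cc1>>[CH2:5]=[O:9].Fc1ccc([C@H:1](C2CC2)[OH:3])cc1`. C1 is the carbonyl carbon of the ketone, and it carries a cyclopropyl ring and a 4-fluorophenyl group. The other member, `COC(OC)[C:1](=[O:3])C1CC1`, keeps the cyclopropyl ring and has a dimethoxymethyl group in place of the aryl ring. What happens to these atoms? Methanol hands H5 from C5 to C1 and H9 from O9 to O3, so H5-C1 and H9-O3 form, H5-C5 and O9-H9 break, and formaldehyde comes away beside the alcohol. You can see that the one change sits directly on C1, an atom that takes up a new bond.

What would you expect from the structures alone? The forecaster reasoned that the 4-fluorophenyl ring would be conjugated with the carbonyl. It expected this conjugation to be largely lost as C1 pyramidalized. The forecaster expected the para fluorine to do little for the pull on C1. The dimethoxymethyl group would have no such conjugation to lose, and its two oxygens should draw electron density away from C1. The forecaster pictured a stabilizing contact between an acetal oxygen and the moving hydrogen. The forecaster concluded that the dimethoxymethyl member would have the lower barrier, and it guessed a size for the gap.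

Unless something else is named, an energy here is an electronic energy at ωB97M-V/def2-TZVP on geometries from B3LYP-D3(BJ)/def2-SVP in the gas phase, and a barrier is counted from the separated molecules. The blind forecast that the dimethoxymethyl member would have the lower barrier holds: the barrier in electronic energy above the separated molecules at ωB97M-V/def2-TZVP//B3LYP-D3(BJ)/def2-SVP in the gas phase for the dimethoxymethyl member, 30.2 kcal/mol, is lower than that for the 4-fluorophenyl member, 34.5 kcal/mol. As to the size of the gap, the blind forecast of 3.0 kcal/mol for the gap by which the dimethoxymethyl member would lie below the other, both barriers taken in electronic energy above the separated molecules at ωB97M-V/def2-TZVP//B3LYP-D3(BJ)/def2-SVP in the gas phase, came out 1.3 kcal/mol too small, which counts as a hit. From one member to the other, the barrier in electronic energy above the separated molecules at ωB97M-V/def2-TZVP//B3LYP-D3(BJ)/def2-SVP in the gas phase of the dimethoxymethyl member lies 4.3 kcal/mol below that of the 4-fluorophenyl member.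

Now take each transition state in turn. By bond order is meant the Wiberg bond order in the IAO basis, by charge the IAO charge, at B3LYP-D3(BJ)/def2-SVP. The group stands on C1. The next bonds to ask about are H5-C1 and H5-C5, the two that hold the moving hydrogen. At the transition state of the 4-fluorophenyl member, H5-C5 and H5-C1 are about equally far along, and H5-C5 and H5-C1 are about equally far along at the transition state of the dimethoxymethyl member. What about the oxygen end, with H9-O3 and O9-H9? H9-O3 and O9-H9 are about equally far along at the transition state of the 4-fluorophenyl member, and at the transition state of the dimethoxymethyl member, H9-O3 and O9-H9 are about equally far along. Where on the path do these saddle points stand? The transition state is central in both members. And the charges on the reacting atoms, and the evenness of the change? The two members are about the same in the mean share of their change in bond order that the four forming and breaking bonds have made, the charge on H5, the charge on C5, the charge on O9, the charge on H9, the charge on C1, the charge on O3 and the synchronicity, all at the transition state.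

Where does the step end? The reaction energy in electronic energy between the separate, relaxed molecules of the two sides at ωB97M-V/def2-TZVP//B3LYP-D3(BJ)/def2-SVP in the gas phase for the 4-fluorophenyl member, 12.5 kcal/mol, is higher than that for the dimethoxymethyl member, 6.9 kcal/mol. And the two barriers once more, by the other method? The barrier in electronic energy above the separated molecules at B3LYP-D3(BJ)/def2-SVP in the gas phase for the dimethoxymethyl member, 20.6 kcal/mol, is lower than that for the 4-fluorophenyl member, 25.7 kcal/mol.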